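Hydrogen alone sits on three of the four reacting carbons in `[CH:1]#[N+:6][CH2-:5].C[C:7](C1CC1)=[CH2:9]>>C[C@@:7]1(C2CC2)[CH:1]=[N:6][CH2:5][CH2:9]1`, and the fourth, C7, carries a methyl group and a cyclopropyl group. As drawn, from left to right, this step is a 1,3-dipolar cycloaddition of a nitrile ylide to an alkene. The ylide `[CH:1]#[N+:6][CH2-:5]` is a chain of three heavy atoms. C1 bears one hydrogen and is joined by a triple bond to N6, which carries the formal positive charge. N6 is singly bonded to C5, a methylene carbon with the formal negative charge. C1 and C5 are the two ends of the chain, and N6 stands between them with no substituent of its own. The alkene `[CH2:9]=[C:7](C)C1CC1` has its double bond between C7 and C9. C9 is a terminal methylene carbon with two hydrogens. C7 bears no hydrogen, and its methyl group and its cyclopropyl group, a three-membered carbon ring attached through one ring carbon, are drawn unchanged on both sides of the arrow. Two bonds form, both between the two molecules: C1-C7 and C5-C9. This pairing joins the end of the ylide that bears one hydrogen to the substituted alkene carbon, and its methylene end to the methylene end of the alkene. C7-C9 drops to a single bond. The bond N6-C5 is drawn single on both sides. The product `C[C@@:7]1(C2CC2)[CH:1]=[N:6][CH2:5][CH2:9]1` is neutral and holds a new five-membered ring, a cyclic imine, with its carbon-nitrogen double bond between the former ylide atoms C1 and N6. C7 is now a quaternary carbon and a stereocentre, drawn with one configuration. B3LYP-D3(BJ)/def2-SVP for energies, geometries and harmonic frequencies alike, ideal gases at 298.15 K and 1 atm each; in this class two molecules meet at the saddle point, and barriers count from the separated molecules. From electronic to Gibbs free energy a barrier adds three changes: zero-point energy, thermal enthalpy, and entropy times minus the temperature. This reaction's barrier: 6.9 kcal/mol in electronic energy, 20.1 kcal/mol in free energy; the correction is +13.2 kcal/mol. The entropy term alone comes to +12.5 kcal/mol: at the saddle point two molecules move as one unit, and free motion has turned into vibration. Over 104 counted reactions of the class: a median of +13.2 kcal/mol, +12.6 kcal/mol to +13.8 kcal/mol for four in five; here it lies inside that range. Among these reactions a correction of +13.2 kcal/mol brought the electronic barrier to the one in free energy, within a margin of 0.6 kcal/mol, in at least four cases in five. 6.9 kcal/mol plus 13.2 kcal/mol makes 20.1 kcal/mol; computed: 20.1 kcal/mol; the gap, 0.0 kcal/mol, lies inside the margin.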